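The bonds to be made and broken are read from the labelled reaction `COC(=O)[C@]1(SC)C[C@H:1]2[CH:5]=[CH:4][C@@H:8]1[N:6]=[N:3]2>>COC(=O)[C@]1(SC)C[CH:1]=[CH:5][CH:4]=[CH:8]1.[N:3]#[N:6]`. The reactant is a carbon skeleton with a nitrogen-nitrogen double bond between N3 and N6, where N3 is bonded to C1 and N6 to C8. C1 and C8 each carry one hydrogen and are connected by three routes: the two nitrogens; the double-bonded pair C5 and C4, with C5 on C1 and C4 on C8; and a two-carbon link. That link consists of a methylene carbon on C1 and a quaternary carbon on C8. The quaternary carbon bears a methyl ester group and a methylthio group, and C5 and C4 carry one hydrogen each. In the reaction C1-N3 breaks and N6-C8 breaks, and the two nitrogens leave as a molecule of dinitrogen, in which N3-N6 rises to a triple bond. C1-C5 rises to a double bond, C8-C4 rises to a double bond, and C4-C5 drops to a single bond. The organic product is built on a six-membered ring of carbon atoms holding two conjugated double bonds. C1 and C8 are now alkene carbons, each with one hydrogen and no nitrogen. For this reaction's class there is a card (a summary in numbers, counted over reactions of one class), made from 49 reactions that we computed ourselves; as drawn, each is a retro-Diels-Alder loss of dinitrogen from the bridged adduct of an azine and an alkene or allene; they all start from the adduct of 3-methyl-1,2,4,5-tetrazine, pyridazine or a 1,2,4-triazine, and a monosubstituted alkene, an (E)-1,2-disubstituted alkene, a 1,1-disubstituted or trisubstituted alkene, or a cyclopropene; they have 14 to 17 non-hydrogen atoms in all. Energies are electronic energies at ωB97M-V/def2-TZVP//B3LYP-D3(BJ)/def2-SVP in the gas phase; a barrier counts from the minimum at the reactant end of the path. The barriers on the card centre on a median of 11.2 kcal/mol and, for eight of ten, stay between 9.3 kcal/mol and 12.3 kcal/mol. The card's test on itself: each member is left out in turn and given the median of the others; the mean absolute error is 1.3 kcal/mol, and 88% of the estimates lie within two kcal/mol. This reaction's own estimate, made without it, is 11.2 kcal/mol. The calculation on this reaction itself puts the barrier at 8.5 kcal/mol. This reaction's barrier falls under the lower end of the span of eight of ten of the card's barriers. The estimate came out 2.7 kcal/mol too high, a miss larger than the card's mean error of 1.3 kcal/mol. The two breaking bonds go by length on the card: the shorter of each reaction with the shorter ones, the longer with the longer; at the saddle point, the card has the shorter breaking bond (C1-N3 here) between 1.77 Å and 1.82 Å in eight of ten reactions and estimates 1.80 Å; calculated: 1.77 Å; the card has the longer breaking bond (N6-C8 here) between 1.81 Å and 1.86 Å in eight of ten reactions and estimates 1.83 Å; calculated: 1.83 Å.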